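`C[C:3]([CH3:6])=[CH:9][C-:4](C)[N+:1]#[C:2]c1ccccc1>>C[C:3](=[CH2:6])/[CH:9]=[C:4](C)\[N:1]=[CH:2]\c1ccccc1`

`CC(C)[C:2]#[N+:1][C-:4](C)[CH:9]=[C:3](C)[CH3:6]>>CC(C)/[CH:2]=[N:1]/[C:4](C)=[CH:9]\[C:3](C)=[CH2:6]`

Taken from left to right as drawn, each of the two reactions is a [1,6] shift of hydrogen from a methyl group, cis to the dipole on the far carbon of the vinyl group, to the nitrile carbon of a C-vinyl nitrile ylide, giving a 2-azatriene.

The phenyl member and the isopropyl member share one chain of heavy atoms, running C2, N1, C4, C9, C3, C6, with a methyl group on C4 and a second methyl group on C3. On the left-hand side of each reaction stands the ylide. Its N1 carries a formal plus charge and its C4 a formal minus charge, the nitrogen is triply bonded to the nitrile carbon, and C6 is a methyl group holding H6. On the right-hand side stands a neutral molecule with no formal charges, and C6 is now a methylene end. One bond to hydrogen forms and one breaks, the same in both members: H6-C2 is the new bond, and H6-C6 is lost. C6-C3 rises to a double bond, C9-C4 rises to a double bond, and C3-C9 drops to a single bond. The carbon-nitrogen triple bond of the left-hand side is a double bond on the right-hand side. The one group that is changed is the group on C2: phenyl in the phenyl member, isopropyl in the isopropyl member. On both sides it stands directly on C2, an atom whose bonds change, the carbon that receives H6, and next to N1.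

The same structures, optimised at B3LYP-D3(BJ)/def2-SVP, are used for both kinds of energy, and the harmonic frequencies come from that level; neither the level nor the medium changes: each number is a reaction energy at B3LYP-D3(BJ)/def2-SVP in the gas phase; a difference of 1.0 kcal/mol or less is too close to call; above that, the lower reaction energy is the more negative or less positive one; for both members the reaction energy is taken between the reactant and the product, each at its lowest located minimum, right-hand side less left-hand side; zero-point correction means adding, for each molecule, the energy that its harmonic vibrations keep at absolute zero.

The reaction energies in electronic energy are -25.1 kcal/mol (the phenyl member) and -22.6 kcal/mol (the isopropyl member); the two differ by 2.5 kcal/mol, with the phenyl member the lower.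

Taken in the zero-point-corrected energy, the reaction energy is -23.7 kcal/mol in the phenyl member's case and -21.3 kcal/mol in the isopropyl member's: the phenyl member is lower in reaction energy by 2.4 kcal/mol.

The difference, the isopropyl member's reaction energy less the phenyl member's, is itself a reaction energy: that of a formal exchange, the isopropyl member's reaction run forwards and the phenyl member's run backwards.

From electronic energy to the zero-point-corrected energy, +1.4 kcal/mol is the shift of the phenyl member's reaction energy and +1.3 kcal/mol that of the isopropyl member's; the difference between the two changes by 0.1 kcal/mol, from +2.5 kcal/mol to +2.4 kcal/mol.

For this class the count runs over 123 pairs, which draw on 113 reactions: signs aside, the median is 1.0 kcal/mol for a reaction energy's shift and 0.2 kcal/mol for a difference's change, and 0.3 kcal/mol bounds the change in eight pairs out of ten; a lower member can be named in electronic energy in 88 pairs: in the zero-point-corrected energy the same member is lower in 85, the other in none, and the call is too close in 3; this pair was itself counted for the class.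

In the case of one more pair from this class, take the difference in the zero-point-corrected energy to be its value in electronic energy: within 0.3 kcal/mol of that value eight times out of ten; in 85 of the 88 ranked pairs the lower member stays the same; for a single reaction energy the median shift is 1.0 kcal/mol: at least twice a difference's 0.2 kcal/mol; the counts compare one setting with the other and give no verdict on the harmonic treatment.

Carried over unchanged, this pair's difference would be off by 0.1 kcal/mol, within the 0.3 kcal/mol allowed; the ranking is the same both times: the phenyl member lies lower in electronic energy and in the zero-point-corrected energy.

How often such an estimate holds was counted on some computed cases of the class; for further cases it may hold less often.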